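The question: which bonds change in the step `C[Si:8](C)(C)[N:6]1C[C@H](CC#N)[C:5]1=[O:2]>>C[Si:8](C)(C)[O:2][C:5]1=[N:6]C[C@@H]1CC#N`, and what barrier does that step carry? On the left, Si8 bears three methyl groups and is bonded to N6, so a trimethylsilyl group sits on the ring nitrogen. N6 has two further neighbours, C5 and a ring methylene carbon. C5 is a carbonyl carbon: it is double-bonded to O2, and its third neighbour is a ring carbon that carries one hydrogen and a cyanomethyl side chain. That ring carbon is also bonded to the ring methylene carbon, so N6, C5 and these two carbons make a four-membered ring. O2 is terminal, bonded to C5 alone.

The step drawn here, read from left to right, is a 1,3-shift of a silyl group from nitrogen to oxygen.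

N6 and O2 are both bonded to C5, the atom between them, and Si8 is bonded to N6 on the left and to O2 on the right. Si8-O2 forms and Si8-N6 breaks, so one bond forms and one breaks at silicon. Between the same atoms, N6-C5 rises to a double bond and C5-O2 drops to a single bond. The three methyl groups remain on Si8. The four-membered ring keeps its four atoms, and the cyanomethyl side chain remains on its ring carbon. New in the product is the ring double bond between C5 and N6, with the trimethylsilyl group now on O2. O2 thus links C5 to Si8, and N6 now bears no silicon.

Gas phase, electronic energies, barriers from the reactant at its lowest located minimum; the geometries come from B3LYP-D3(BJ)/def2-SVP. From M06-2X/def2-TZVP to ωB97M-V/def2-TZVP this step's barrier goes from 37.5 kcal/mol to 36.0 kcal/mol: by -1.5 kcal/mol. Of its class 77 steps are computed alike: for them that move has a median of -1.3 kcal/mol, and eight of ten lie between -1.7 kcal/mol and -0.8 kcal/mol: this step lies inside that span. Add the class's median to a barrier at M06-2X/def2-TZVP: in eight of ten or more of these steps the sum lay within 0.5 kcal/mol of the barrier at ωB97M-V/def2-TZVP; on a next step of the class allow for as much. For this step too the sum came within the allowance: 36.2 kcal/mol, 0.2 kcal/mol from its barrier at ωB97M-V/def2-TZVP.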